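Read as drawn, `CC/[CH:2]=[N+:9](/C)[O-:6]` carries an ethyl group on C2 and a methyl group on N9, while `C[C:1]#[C:5]CC#N` carries a methyl group on C1 and a cyanomethyl group on C5, with the cyano group one methylene away from that carbon; the right side of the step shows `CC[C@@H:2]1[N:9](C)[O:6][C:5](CC#N)=[C:1]1C`. The step drawn here, read from left to right, is a 1,3-dipolar cycloaddition of a nitrone to an alkyne. Two molecules stand on the left and one stands on the right. In the nitrone a double bond joins C2 and N9, N9 bears a formal positive charge, and O6 bears a formal negative charge. In the alkyne a triple bond joins C1 and C5, and neither of these carbons bears a hydrogen. On the product side two bonds are new: C2-C1 forms, joining the ethyl-bearing carbon to the methyl-bearing alkyne carbon, and O6-C5 forms, joining the oxygen to the carbon with the cyanomethyl group. The product contains a five-membered ring of one nitrogen, one oxygen and three carbons. C2-N9 drops to a single bond. C1-C5, a triple bond on the left, stands as a double bond on the right. The formal charges on N9 and O6 are gone. C2 is a stereocentre in the product, drawn as a single configuration. The level is B3LYP-D3(BJ)/def2-SVP in the gas phase, for geometries and harmonic frequencies too; a reaction energy here is the product side's energy less the reactant side's, taken between the separate, relaxed molecules of the two sides; throughout this class two molecules become one. For this step the calculation gives a reaction energy of -49.1 kcal/mol in electronic energy and of -45.4 kcal/mol with zero-point energy: its correction is +3.7 kcal/mol. Zero-point energy is what vibrations hold even at absolute zero; where two molecules join, part of their translation and rotation turns into new vibrations, which add to the product side's zero-point energy. Across all classes, over 22,029 computed steps in which two molecules become one (none larger than 28 non-hydrogen atoms), +4.5 kcal/mol is the median correction, and from +3.4 kcal/mol to +5.6 kcal/mol lie four in five; for a step whose class is not counted, that gives: electronic reaction energy plus 4.5 kcal/mol, margin 1.1 kcal/mol. That count is mostly of cycloadditions, though, and a whole class of any kind can lie outside its margin. Counting this class alone, 424 steps give a median correction of +3.9 kcal/mol, four in five between +3.3 kcal/mol and +4.3 kcal/mol; this step's own correction lies inside that range. Knowing the class sharpens the estimate: add 3.9 kcal/mol to the electronic reaction energy of a further step to reach the one with zero-point energy, margin 0.6 kcal/mol, that range's farthest reach from its median; what the margin covers is the correction's spread, not the error of a reaction energy. On this step, by the count of molecules alone, -49.1 kcal/mol plus 4.5 kcal/mol gives -44.6 kcal/mol, 0.8 kcal/mol from the computed -45.4 kcal/mol: inside the count's margin of 1.1 kcal/mol. The class's rule on this step: -49.1 kcal/mol plus 3.9 kcal/mol gives -45.2 kcal/mol, 0.2 kcal/mol from the computed -45.4 kcal/mol, inside the class's margin of 0.6 kcal/mol; of the two the class's rule lands nearer.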